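Which bonds are new and which are gone when the two molecules of `CCC[C:2](=[CH2:3])[O:8][B:9](C)C.[CH2:6]=[O:7]>>CCC[C:2]([CH2:3][CH2:6][O:7][B:9](C)C)=[O:8]` become one? In `[CH2:3]=[C:2](CCC)[O:8][B:9](C)C` the reacting carbon C3 is a methylene end, a propyl chain sits on the neighbouring C2, and two methyl groups sit on the boron B9. The partner `[CH2:6]=[O:7]` is formaldehyde, whose carbon C6 bears two hydrogens. The right side holds one open-chain molecule, the ketone `CCCC(=O)CCOB(C)C`. As drawn, from left to right, this step is an aldol addition of a boron enolate to an aldehyde over a ring of six in which boron passes from the enolate's oxygen to the aldehyde's.

Two bonds are new on the product side. C3-C6 forms between the methylene end of the enolate and the carbon of formaldehyde, and this new bond joins the two carbon frameworks. B9-O7 forms between the boron and the oxygen of formaldehyde. One bond is gone: O8-B9 breaks, which leaves O8 attached to C2 alone. The double bonds of the left side change places as well. C3-C2 drops to a single bond, and C2-O8 rises to a double bond, which makes C2 the carbonyl carbon of the ketone and O8 its oxygen. O7-C6 drops to a single bond, and O7 now links C6 to B9. In the product C3 and C6 are adjacent methylene carbons between the carbonyl carbon and O7, and the boron stands at the end of that chain, attached through O7.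

In this class two molecules become one; geometries, harmonic frequencies and energies are all computed at B3LYP-D3(BJ)/def2-SVP in the gas phase; the two reaction energies told here are taken between the separate, relaxed molecules of the two sides, as the product side's energy less the reactant side's; each species counts as an ideal gas at 1 atm, 298.15 K; what is called the entropy term is minus the temperature times the change of entropy: plus where entropy is lost, minus where it is gained. This step's reaction energy is -37.5 kcal/mol in electronic energy and -21.9 kcal/mol in free energy: a correction of +15.6 kcal/mol. By itself the entropy term is +12.1 kcal/mol: of two molecules' translation and rotation only one molecule's is left in the product; zero-point energy and thermal enthalpy make up the other +3.5 kcal/mol of the correction. Across all classes, over 30,148 computed steps in which two molecules become one (none larger than 28 non-hydrogen atoms), the correction has a median of +18.1 kcal/mol, and four in five lie between +16.0 kcal/mol and +19.8 kcal/mol; where no class is known, the rule by the count of molecules serves: add 18.1 kcal/mol to the electronic reaction energy and keep a margin of 2.1 kcal/mol. That margin comes from the classes counted, most of them cycloadditions, and does not hold for every class: many steps that join two molecules add only about 15 kcal/mol. In this class by itself 70 steps are counted: a median correction of +16.3 kcal/mol, with four in five from +15.0 kcal/mol to +16.9 kcal/mol; the step told here stands inside that range. The class's own rule puts the reaction energy in free energy of a further step of the class at its electronic reaction energy plus 16.3 kcal/mol, margin 1.3 kcal/mol (how far that range reaches from its median: at least four in five of the counted steps stay within that margin); both margins are on the correction between the two kinds of energy, neither on the level's own error. For this step the count of molecules alone leads to -19.4 kcal/mol, the calculation to -21.9 kcal/mol: a gap of 2.5 kcal/mol, outside the count's margin of 2.1 kcal/mol. With the class known, -37.5 kcal/mol plus 16.3 kcal/mol comes to -21.2 kcal/mol, which leaves 0.7 kcal/mol to the computed -21.9 kcal/mol, inside the class's margin of 1.3 kcal/mol; on this step the class's rule is the closer of the two.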